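Notes on this step, starting at the reactant end of the path, where every bond is as drawn on the left: `CC/[C:6]([C:7](=[OH+])[CH:1]=[CH2:4])=[CH:2]\c1ccccc1>>CC[C:6]1=[C:7](O)[CH+:1][CH2:4][C@H:2]1c1ccccc1`. Bookkeeping for these notes: the bond orders are of Wiberg's kind, in the IAO basis.

The left side is one open chain plus the phenyl ring. C7 is the carbon in the middle, double-bonded to an oxygen that carries a hydrogen and the formal positive charge. C7 has two carbon neighbours. One is C1, joined by a double bond to C4, a methylene end. The other is C6, which bears the ethyl group and is joined by a double bond to C2. C2 carries the phenyl ring and one hydrogen. C4 and C2 are the outer ends of this chain, with C1, C7 and C6 between them.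

On the right side the oxygen belongs to a neutral hydroxyl group, and the formal positive charge stands on C1. The product has a five-membered ring next to the phenyl ring. Going round it: C1, C4, C2, C6, C7. The ring keeps one double bond, between the carbon bearing the ethyl group and the carbon bearing the hydroxyl group. C2 is a stereocentre, with its configuration drawn in the product. One bond forms, C4-C2. C4-C1 drops to a single bond, and C6-C2 drops to a single bond.

The step drawn here, read from left to right, is a Nazarov cyclisation.

The path has a single stage. The convention for energies: unless something else is named, an energy here is an electronic energy at B3LYP-D3(BJ)/def2-SVP in the gas phase, and a barrier is counted from the minimum at the reactant end of the path.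

The atoms to watch are C4 and C2, the two ends of the new bond. 24% into the stretch of the path in which the bonds change, the electronic energy at B3LYP-D3(BJ)/def2-SVP in the gas phase stands at 10.0 kcal/mol above the minimum at the reactant end of the path; C4-C2 is 2.49 Å long (bond order 0.13).

Where does the transition state lie? The transition state comes at 59% of the stretch of the path in which the bonds change.

How high does it stand? The calculation gives a 16.2 kcal/mol barrier in electronic energy above the minimum at the reactant end of the path at B3LYP-D3(BJ)/def2-SVP in the gas phase. Beside it comes a 13.9 kcal/mol barrier in electronic energy above the minimum at the reactant end of the path at ωB97M-V/def2-TZVP//B3LYP-D3(BJ)/def2-SVP in the gas phase.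

How far has the bond change come at that saddle point? Judged by how far the bond change has come at the transition state, 45% (under 40% early, over 60% late), the transition state is central; the per cent of the stretch says where it lies on the way, which is another measure.

At which point of the stretch is the new bond halfway? C4-C2 reaches half of its change at 62% of the stretch of the path in which the bonds change.

Back to C4-C2: 97% into the stretch of the path in which the bonds change, the electronic energy at B3LYP-D3(BJ)/def2-SVP in the gas phase stands at 3.3 kcal/mol above the minimum at the reactant end of the path; C4-C2 is 1.58 Å long (bond order 0.92).

The point at 97% of that stretch is not the path's end: its energy stands 4.5 kcal/mol above the minimum at the product end of the path. For the whole step the calculation finds a reaction energy in electronic energy between the minima at the two ends of the path at B3LYP-D3(BJ)/def2-SVP in the gas phase that comes to -1.2 kcal/mol.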